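Which bonds change in the step drawn below, and where does this step stand within its class? In `C[C:7](=[CH2:8])[CH-:2][N+:6](c1ccc(Cl)cc1)=[CH2:4]>>C[C:7]1=[CH:2][N:6](c2ccc(Cl)cc2)[CH2:4][CH2:8]1`, the reacting ends C4 and C8 are both methylene carbons: C4 is double-bonded to N6, which also carries a para-chlorophenyl group, and C8 is double-bonded to C7, which also carries a methyl group. As drawn, from left to right, this step is a 1,5-electrocyclisation of a C-vinyl azomethine ylide. The reactant is an open chain in which C2, bearing one hydrogen and a formal negative charge, links C7 to N6, which bears the formal positive charge, and the molecule as a whole is neutral. The product is a five-membered ring of N6, C4, C8, C7 and C2, with nitrogen as its one heteroatom and with no formal charges. On the product side, C4-C8 is the new bond, joining the two methylene ends. No bond breaks. N6-C4 drops to a single bond, C7-C8 drops to a single bond, and C2-C7 rises to a double bond. The ring nitrogen N6 has three single bonds in the product: to C2, to C4 and to the aryl ring. Each reaction energy is taken between the reactant and the product, each at its lowest located minimum; only the level of the energy changes: the geometries are those of B3LYP-D3(BJ)/def2-SVP; the comparison is of electronic energies in the gas phase. This step's reaction energy reads -47.7 kcal/mol at M06-2X/def2-TZVP and -49.8 kcal/mol at ωB97M-V/def2-TZVP, a shift of -2.1 kcal/mol. Over 124 counted steps of this class, the shift has a median of -3.5 kcal/mol, eight of ten from -4.4 kcal/mol to -2.1 kcal/mol; this step is among those counted and lies at the upper end of that span. On a further step of the class, take 3.5 kcal/mol off its reaction energy at M06-2X/def2-TZVP to estimate the one at ωB97M-V/def2-TZVP, with a margin of 1.4 kcal/mol (how far the span above reaches from its median); the margin is on the shift between the two levels alone, not on how accurate either level is. For this step the rule yields -47.7 kcal/mol less 3.5 kcal/mol, that is -51.2 kcal/mol, where ωB97M-V/def2-TZVP gives -49.8 kcal/mol; 1.4 kcal/mol apart, inside the margin.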